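`C=CC[N+:8](=[CH2:3])[O-:7].C1CC1[C:9]#[CH:4]`

Notes to self on what "the barrier" means for this cycloaddition. Bonds that change: C3-C9 forms and O7-C4 forms, and these two new bonds close a ring. In the drawn structures C3-N8 drops to a single bond, and the triple bond C9-C4 ends up as a double bond in the product.

The reactants are `C=CC[N+:8](=[CH2:3])[O-:7]` and `[CH:4]#[C:9]C1CC1`, the product is `C=CC[N:8]1[CH2:3][C:9](C2CC2)=[CH:4][O:7]1`. C3 is the methylene carbon on N8, O7 carries the formal negative charge, N8 the positive one. C9 is the alkyne carbon with the cyclopropyl group, C4 the terminal one. At the transition state the reacting atoms form a ring of five atoms: C3, N8, O7, C4, C9.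

There is one saddle point. How high is it? In which kind of energy is that said, and counted from where?

Convention, stated once: barriers are counted from the separated molecules; unless something else is named they are given in electronic energy, in the gas phase, at ωB97M-V/def2-TZVP//B3LYP-D3(BJ)/def2-SVP. In that convention the calculation finds a barrier in electronic energy above the separated molecules at ωB97M-V/def2-TZVP//B3LYP-D3(BJ)/def2-SVP in the gas phase that comes to 14.1 kcal/mol.

Now the kinds of energy, one after another. Zero-point energy is the vibrational energy that a molecule keeps even in its ground vibrational state. With it included I get a barrier in electronic energy with zero-point energy above the separated molecules at ωB97M-V/def2-TZVP//B3LYP-D3(BJ)/def2-SVP in the gas phase that comes to 15.3 kcal/mol. The enthalpy version is a barrier in enthalpy above the separated molecules at ωB97M-V/def2-TZVP//B3LYP-D3(BJ)/def2-SVP in the gas phase that comes to 14.9 kcal/mol. What does free energy do to the number? The harmonic treatment yields a barrier in free energy (harmonic, 1 atm) above the separated molecules at ωB97M-V/def2-TZVP//B3LYP-D3(BJ)/def2-SVP in the gas phase that comes to 27.0 kcal/mol. For the size of that step on the geometry level, going from electronic energy to free energy (harmonic, 1 atm) at B3LYP-D3(BJ)/def2-SVP in the gas phase raises the barrier, counted from the separated molecules, by 12.9 kcal/mol. Treating the low modes differently leaves a barrier in free energy (low modes after Grimme, 1 atm) above the separated molecules at ωB97M-V/def2-TZVP//B3LYP-D3(BJ)/def2-SVP in the gas phase that comes to 28.1 kcal/mol. Then the standard state, with the same handling of low modes: a barrier in free energy (low modes after Grimme, 1 M) above the separated molecules at ωB97M-V/def2-TZVP//B3LYP-D3(BJ)/def2-SVP in the gas phase that comes to 26.2 kcal/mol.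

Second question: where does the count start? Two molecules react here, and there are two places to start counting. For the other starting point the computed value is a barrier in electronic energy above the complex of the two partners at ωB97M-V/def2-TZVP//B3LYP-D3(BJ)/def2-SVP in the gas phase that comes to 19.0 kcal/mol. In free energy the same zero has a barrier in free energy (low modes after Grimme, 1 atm) above the complex of the two partners at ωB97M-V/def2-TZVP//B3LYP-D3(BJ)/def2-SVP in the gas phase that comes to 20.7 kcal/mol. How far apart do the two zeros lie on the geometry level? Here counted from the complex of the two partners the barrier in electronic energy at B3LYP-D3(BJ)/def2-SVP in the gas phase is 6.6 kcal/mol higher than counted from the separated molecules. The depth of the complex is no sharp number here: in a double-zeta basis close partners borrow each other's basis functions, and that lowers both the complex and the transition state by a few kcal/mol against the separated molecules.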